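The bonds to be made are named by the labels of `COC[N:8]=[N+:4]=[N-:3].Fc1cccc([C:7]#[CH:1])c1>>COC[n:8]1[n:4][n:3][c:7](-c2cccc(F)c2)[cH:1]1`: N8-C1 and N3-C7.

The step drawn here, read from left to right, is a 1,3-dipolar cycloaddition of an azide to an alkyne.

On the left stand two molecules. The first is methoxymethyl azide: a methyl group sits on an oxygen, that oxygen on a methylene carbon, and the methylene carbon on N8, one end of a chain of three nitrogens. N4 is the middle nitrogen of the chain and carries a formal positive charge. N3 is the other end of the chain, carries a formal negative charge and bears no substituent. The second molecule is a terminal alkyne. C1 carries one hydrogen, and C7 carries a benzene ring with a fluorine meta to the alkyne.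

On the right stands a single molecule, a triazole, whose ring of five atoms holds three adjacent nitrogens and two carbons. The new bond N8-C1 joins the nitrogen that bears the methylene carbon to the carbon that bears hydrogen. The new bond N3-C7 joins the unsubstituted end of the azide to the carbon that bears the fluorophenyl ring. No link between atoms of the left side is gone on the right side. C1-C7 is the triple bond of the alkyne on the left and a ring bond on the right. N8-N4 and N4-N3 are double bonds of the azide on the left and ring bonds on the right. The formal charges on N4 and N3 are absent from the product.

Reaction energies are differences between the separate, relaxed molecules of the two sides; the energies are electronic, in the gas phase; both levels are run on one set of geometries, from B3LYP-D3(BJ)/def2-SVP.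

At M06-2X/def2-TZVP this step's reaction energy is -72.1 kcal/mol; at ωB97M-V/def2-TZVP it is -75.4 kcal/mol: the reaction energy shifts by -3.3 kcal/mol.

Over 427 counted steps of this class, the shift has a median of -3.5 kcal/mol, eight of ten from -4.5 kcal/mol to -3.1 kcal/mol; this step is among those counted and lies inside that span.

On a further step of the class, the reaction energy at ωB97M-V/def2-TZVP is estimated as the one at M06-2X/def2-TZVP less 3.5 kcal/mol; the margin is 1.0 kcal/mol, as far as that span reaches from the median; that margin is on the change of level alone.

Worked on this step, -72.1 kcal/mol less 3.5 kcal/mol makes -75.6 kcal/mol; the calculation at ωB97M-V/def2-TZVP has -75.4 kcal/mol; the difference, 0.2 kcal/mol, is inside the margin.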